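`N#C[C:9]([CH:7]=[CH2:6])=[CH2:4].C[C:2](C1CC1)=[S:8]>>C[C@:2]1(C2CC2)[CH2:6][CH:7]=[C:9](C#N)[CH2:4][S:8]1`

`N#C[C:9]([CH:7]=[CH2:6])=[CH2:4].C[C:2](c1ccco1)=[S:8]>>C[C@:2]1(c2ccco2)[CH2:6][CH:7]=[C:9](C#N)[CH2:4][S:8]1`

As drawn, from left to right, either reaction is a hetero-Diels-Alder reaction of a diene with a thiocarbonyl compound.

The one change between the two drawings is the group on C2: a cyclopropyl ring in the cyclopropyl member, a furan ring joined through its carbon next to the ring oxygen in the 2-furyl member. That group sits directly on a reacting atom, C2, the thiocarbonyl carbon. Everything else is shared. The diene is a butadiene carrying a cyano group on C9, an inner carbon, with C7 as the other inner carbon and C4 and C6 as its two methylene ends. The partner is a thiocarbonyl compound with C2 double-bonded to the sulfur S8 and a methyl group also on C2. In both members two bonds form, C6-C2 and C4-S8, and no bond breaks outright. Each of C2-S8, C9-C4 and C6-C7 drops to a single bond, and C7-C9 rises to a double bond. The product in each member is a six-membered ring of S8, C2, C6, C7, C9 and C4, with one sulfur atom and one ring double bond, C7-C9, the cyano group staying on C9. C2 ends up as a stereocentre next to S8, holding the methyl group and the changed group, cyclopropyl or 2-furyl.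

No lower barrier is named where the two lie within 1.0 kcal/mol; the geometries come from B3LYP-D3(BJ)/def2-SVP for both levels; the numbers compared are electronic energies in the gas phase; either member's barrier starts from the separated molecules.

The cyclopropyl member comes to a barrier of 7.9 kcal/mol at B3LYP-D3(BJ)/def2-SVP, the 2-furyl member to one of 3.7 kcal/mol: the two lie 4.2 kcal/mol apart, and the 2-furyl member has the lower barrier.

For the cyclopropyl member the barrier at ωB97M-V/def2-TZVP is 14.5 kcal/mol, for the 2-furyl member it is 10.7 kcal/mol; the gap is 3.8 kcal/mol, and the lower barrier is the 2-furyl member's.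

Between B3LYP-D3(BJ)/def2-SVP and ωB97M-V/def2-TZVP the two barriers move by +6.6 kcal/mol (the cyclopropyl member) and +7.0 kcal/mol (the 2-furyl member); the gap, the 2-furyl member's barrier less the cyclopropyl member's, goes from -4.2 kcal/mol to -3.8 kcal/mol: a move of 0.4 kcal/mol.

Taking the counted pairs of the class together, 80 pairs of 107 reactions, a single barrier moves by a median of 6.3 kcal/mol, the gap of a pair by a median of 0.4 kcal/mol, signs left aside; eight of ten gaps stay within 0.8 kcal/mol; where the gap is called at B3LYP-D3(BJ)/def2-SVP, in 57 pairs, the order holds at ωB97M-V/def2-TZVP in 50, turns in none and is too close to call in 7; this pair is among those counted.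

Should a further pair of this class come up, the gap at B3LYP-D3(BJ)/def2-SVP carries over to ωB97M-V/def2-TZVP as it is, within 0.8 kcal/mol in eight cases of ten; a single barrier is another matter: its median move, 6.3 kcal/mol, is at least twice the gap's, 0.4 kcal/mol; how true either level is lies outside these numbers.

Worked on this pair: a move of 0.4 kcal/mol, within the allowance of 0.8 kcal/mol; the pair's order holds: the 2-furyl member has the lower barrier at B3LYP-D3(BJ)/def2-SVP and at ωB97M-V/def2-TZVP.

How often such an estimate holds was counted on some computed cases of the class; for further cases it may hold less often.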